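Three bonds have to change in `C[C:8](C)=[O+:4][O-:5].C1CC1C[OH:6]>>C[C:8](C)([O:4][OH:5])[O:6]CC1CC1`: C8-O6 and O5-H6 must be made, and O6-H6 must be broken.

As drawn, from left to right, this step is a gas-phase addition of the O-H bond of a single water or alcohol molecule across a carbonyl oxide.

The left-hand species is the carbonyl oxide `C[C:8](C)=[O+:4][O-:5]`. Its central carbon, C8, carries two methyl groups and is doubly bonded to O4, which bears a formal positive charge. O4 is in turn singly bonded to the terminal oxygen O5, which bears a formal negative charge. The partner is the alcohol `[OH:6]CC1CC1`. Its oxygen, O6, holds the hydrogen H6 and a methylene group. That methylene group is attached to a ring of three carbon atoms.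

The product is `C[C:8](C)([O:4][OH:5])[O:6]CC1CC1`. The two reactants are joined in this single molecule, with no atom lost. Read from the drawing, the oxygen of the alcohol ends up on the central carbon of the carbonyl oxide, and C8-O6 is the new bond between them. H6 leaves O6, so O6-H6 is lost. H6 arrives on the terminal oxygen, and O5-H6 is the new bond there. C8-O4 drops to a single bond. O4 and O5 remain bonded to each other, and they now make up a chain that starts at C8 and ends in H6. O6 stays attached to its methylene group and now stands between C8 and that group.

C8 thus goes from three bonded neighbours to four: the two methyl carbons, O4 and O6. It bears no hydrogen on either side of the arrow. Neither formal charge remains in the product as drawn. The two methyl groups stay on C8 throughout the drawn change, and the methylene group stays on O6. The ring stands two bonds away from O6 and is drawn alike on both sides of the arrow.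

A bond's progress is the share made of its change in Wiberg bond order from end to end of the path; the energies, electronic, in the gas phase, at B3LYP-D3(BJ)/def2-SVP, count from the complex of the two partners.

The step has a barrier of 8.6 kcal/mol and a reaction energy of -26.2 kcal/mol.

The saddle point in numbers: C8-O6 2.00 Å (bond order 0.34), O5-H6 1.45 Å (bond order 0.29) and O6-H6 1.08 Å (bond order 0.59).

The 79 steps of its class, computed alike, have a median of 27% for how far the three forming and breaking bonds have come at the saddle point, and eight of ten lie between 20% and 32%; here it is 28% on the mean: this step lies inside that span.

Halved at the median of their reaction energies, -31.0 kcal/mol, these steps show a median of 23% at the saddle points of the more downhill half and of 29% in the other half: in this class the bonds have come less far at the saddle points of the more downhill steps; this step is of the less downhill half.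

Its class beside two others computed alike, in the order of their median reaction energies; each gives that median and the median of how far the bonds have come at the saddle points: 695 steps of the kind a 1,3-dipolar cycloaddition of a sulfine (a thiocarbonyl oxide) to an alkyne: -56.6 kcal/mol, 30%; this step's own class, 79 steps: -31.0 kcal/mol, 27%; 60 steps of the kind a four-centre elimination of a hydrogen halide: +14.1 kcal/mol, 50%.

Eight of ten or more of the steps of this step's class keep within 7 points of its median; allow for as much on a next step of the class; less far the more downhill that next step is. At the more reliable ωB97M-V/def2-TZVP the median reaction energy for the 1,3-dipolar cycloaddition of a sulfine to an alkyne would be about -49 kcal/mol in place of -56.6 kcal/mol.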